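Two bonds have to be made in `[CH2:8]=[NH+:4][CH2-:7].C[C:5]#[C:3]c1ccc(C#N)cc1>>C[C:5]1=[C:3](c2ccc(C#N)cc2)[CH2:7][NH:4][CH2:8]1`: C8-C5 and C7-C3 are the new bonds. C8, doubly bonded to N4 on the left of the drawing, closes onto C5, the alkyne carbon that bears the methyl group. C7, the other methylene end of the dipole, closes onto C3, which bears the aryl ring with the cyano group. Nothing is drawn as broken outright: C8-N4 drops to a single bond, and C5-C3, triple in the alkyne, stands as a double bond in the product. The step drawn here, read from left to right, is a 1,3-dipolar cycloaddition of an azomethine ylide to an alkyne. At the saddle point the reacting atoms C8, N4, C7, C3 and C5 form a ring of five atoms.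

The saddle point and the minima on both sides of it were optimised at B3LYP-D3(BJ)/def2-SVP, and each further level in this discussion is a single point on those structures. Three questions are open. How high is the barrier at each level? What reaction energy does each level assign? How far does each barrier stand from the value at the level of the geometry? Unless something else is named, an energy here is an electronic energy at B3LYP-D3(BJ)/def2-SVP in the gas phase and a barrier is counted from the complex of the two partners.

The value that the others are set beside is a 3.0 kcal/mol barrier in electronic energy above the complex of the two partners at B3LYP-D3(BJ)/def2-SVP in the gas phase. One basis set after another comes next, and the same structures yield a 1.9 kcal/mol barrier in electronic energy above the complex of the two partners at B3LYP-D3(BJ)/6-31G(d)//B3LYP-D3(BJ)/def2-SVP in the gas phase. A third basis set yields a 3.8 kcal/mol barrier in electronic energy above the complex of the two partners at B3LYP-D3(BJ)/def2-TZVP//B3LYP-D3(BJ)/def2-SVP in the gas phase. Three levels with other functionals complete the series. The calculation assigns the saddle point a 1.7 kcal/mol barrier in electronic energy above the complex of the two partners at PBE0-D3(BJ)/def2-SVP//B3LYP-D3(BJ)/def2-SVP in the gas phase. Another of these levels brings a 4.7 kcal/mol barrier in electronic energy above the complex of the two partners at M06-2X/def2-TZVP//B3LYP-D3(BJ)/def2-SVP in the gas phase. The final one brings a 4.6 kcal/mol barrier in electronic energy above the complex of the two partners at ωB97M-V/def2-TZVP//B3LYP-D3(BJ)/def2-SVP in the gas phase.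

What do the same structures say of the two ends of the path? The level of the geometry has a reaction energy of -75.5 kcal/mol in electronic energy between the minima at the two ends of the path at B3LYP-D3(BJ)/def2-SVP in the gas phase. In the same order of levels, the series opens with a reaction energy of -80.4 kcal/mol in electronic energy between the minima at the two ends of the path at B3LYP-D3(BJ)/6-31G(d)//B3LYP-D3(BJ)/def2-SVP in the gas phase. Next stands a reaction energy of -71.5 kcal/mol in electronic energy between the minima at the two ends of the path at B3LYP-D3(BJ)/def2-TZVP//B3LYP-D3(BJ)/def2-SVP in the gas phase. The levels with other functionals begin with a reaction energy of -85.8 kcal/mol in electronic energy between the minima at the two ends of the path at PBE0-D3(BJ)/def2-SVP//B3LYP-D3(BJ)/def2-SVP in the gas phase. Then comes a reaction energy of -77.4 kcal/mol in electronic energy between the minima at the two ends of the path at M06-2X/def2-TZVP//B3LYP-D3(BJ)/def2-SVP in the gas phase. The series closes with a reaction energy of -82.3 kcal/mol in electronic energy between the minima at the two ends of the path at ωB97M-V/def2-TZVP//B3LYP-D3(BJ)/def2-SVP in the gas phase.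

That leaves the distance of each barrier from the level of the geometry, level by level. Beginning with the basis sets, going from B3LYP-D3(BJ)/def2-SVP to B3LYP-D3(BJ)/6-31G(d)//B3LYP-D3(BJ)/def2-SVP, in electronic energy in the gas phase, lowers the barrier, counted from the complex of the two partners, by 1.1 kcal/mol. For the third basis set, going from B3LYP-D3(BJ)/def2-SVP to B3LYP-D3(BJ)/def2-TZVP//B3LYP-D3(BJ)/def2-SVP, in electronic energy in the gas phase, moves the barrier, counted from the complex of the two partners, by 0.8 kcal/mol: the two values count as about the same. Among the other functionals, going from B3LYP-D3(BJ)/def2-SVP to PBE0-D3(BJ)/def2-SVP//B3LYP-D3(BJ)/def2-SVP, in electronic energy in the gas phase, lowers the barrier, counted from the complex of the two partners, by 1.3 kcal/mol. Next, going from B3LYP-D3(BJ)/def2-SVP to M06-2X/def2-TZVP//B3LYP-D3(BJ)/def2-SVP, in electronic energy in the gas phase, raises the barrier, counted from the complex of the two partners, by 1.7 kcal/mol. Finally, going from B3LYP-D3(BJ)/def2-SVP to ωB97M-V/def2-TZVP//B3LYP-D3(BJ)/def2-SVP, in electronic energy in the gas phase, raises the barrier, counted from the complex of the two partners, by 1.6 kcal/mol.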